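Given `O=[C:2]1[O:4][CH2:3][C@H:1]1OC(F)(F)F>>O=[C:2]=[O:4].FC(F)(F)O[CH:1]=[CH2:3]`, which bonds between the labelled atoms C1, C2, C3 and O4 have to be broken, and which made? As drawn, from left to right, this step is a loss of carbon dioxide from a beta-lactone ([2+2] cycloreversion to an alkene). The bonds to break are C1-C2 and C3-O4. Of the four bonds in the ring, these are two, and the other two, C1-C3 and O4-C2, each rise to a double bond. Both of those pairs of atoms are joined by a single bond in the reactant. The reactant is a four-membered ring of C1, C2, O4 and C3, read in that order around the ring. C2 is the carbonyl carbon of the lactone and also carries the carbonyl oxygen outside the ring. O4 is the ring oxygen, bonded to C2 and to C3. C3 is a methylene carbon. C1 carries one hydrogen and a trifluoromethoxy group, bonded through its oxygen. C1 is drawn with a defined configuration in the reactant and has none in the product alkene. The two products are carbon dioxide, which holds C2 and O4, and an alkene whose two carbons are C1 and C3, with C3 as its methylene end. Every barrier is taken from the reactant at its lowest located minimum; one level serves throughout, B3LYP-D3(BJ)/def2-SVP, and the energies are electronic; every structure stays as optimised in the gas phase; a solvent model changes the energy alone. This step's barrier stands at 43.1 kcal/mol in the gas phase and at 42.2 kcal/mol in a conductor-like polarizable continuum model of acetonitrile, a shift of -0.9 kcal/mol with the change of medium. In the class as counted, 172 steps, the same change of medium shifts the barrier by -4.1 kcal/mol in the median, and by -6.8 kcal/mol to -0.6 kcal/mol in eight of ten; this step belongs to those counted and lies within that span. If a further step of this class is in question, its barrier in the gas phase less 4.1 kcal/mol stands for the one in the conductor-like model of acetonitrile; the margin that goes with the estimate is 3.5 kcal/mol (so far does the span reach from its median); the margin is on the shift alone, not on how true the continuum model is; with 3.5 kcal/mol of margin on 4.1 kcal/mol, eight cases of ten share the sign of the shift, while its size runs from -6.8 kcal/mol to -0.6 kcal/mol. On the present step 43.1 kcal/mol less 4.1 kcal/mol comes out at 39.0 kcal/mol, and the calculation in the conductor-like model of acetonitrile has 42.2 kcal/mol; the two lie 3.2 kcal/mol apart, inside the margin; with nothing taken off the gap would be 0.9 kcal/mol: on this step the rule does worse than leaving the barrier as it is.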